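At the saddle point of this ring closure, how far have the new bonds really come, and what does reaching it cost?

The step as drawn is `FC(F)(F)[C:5]#[N+:6][S-:2].CO[C@@H](C)[CH:8]=[O:1]>>CO[C@@H](C)[C@@H:8]1[S:2][N:6]=[C:5](C(F)(F)F)[O:1]1`. As drawn, from left to right, this step is a 1,3-dipolar cycloaddition of a nitrile sulfide to a carbonyl group. Partner A is `FC(F)(F)[C:5]#[N+:6][S-:2]`, which bears S2, C5 and N6, and partner B is `CO[C@@H](C)[CH:8]=[O:1]`, which bears O1 and C8.

Begin with what the drawing alone can tell. Two bonds form, C5-O1 and S2-C8, and the product holds a five-membered ring. C5-N6, drawn triple in partner A, is drawn double in the product, and O1-C8 drops to a single bond. The trifluoromethyl group sits directly on C5. C8 carries a hydrogen and the carbon that bears the methoxy and methyl groups. S2 carries the formal negative charge of partner A and N6 the positive one.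

That leaves several things open. Do the two new bonds exist at all at the saddle point? How much of the drawn change in the multiple bonds has happened there? Which partner gives electrons, and which pays for the bending?

A geometry is the thing to ask for. The optimised saddle point has 1.99 Å for C5-O1 and 2.62 Å for S2-C8 at the transition state. At the product end of the path stand C5-O1 at 1.36 Å at the product end of the path and S2-C8 at 1.88 Å. Is this one event, or is an intermediate hiding on the way? The path runs in one stage, through a saddle point with a single imaginary frequency of 324i cm-1.

A distance needs a scale beside it, and bond order gives one. The charges are IAO charges and the bond orders are of Wiberg's kind, in the IAO basis, at B3LYP-D3(BJ)/def2-SVP. The forming bonds reach a C5-O1 bond order of 0.28 at the transition state and an S2-C8 bond order of 0.32. The drawn multiple bonds, for their part, stand at a C5-N6 bond order of 2.23 and an O1-C8 bond order of 1.59. Between reactant and product, where does that put the saddle point? The two forming bonds have made 29% of their change in bond order on average, and this is an early transition state.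

Which way does charge move? Partner A has given up 0.09 e of charge at the transition state, and partner B has taken up 0.09 e of charge at the transition state. A sceptic wants the frontier orbitals beside this. The gap from the HOMO of partner A to the LUMO of partner B at B3LYP-D3(BJ)/def2-SVP, 6.0 eV, is larger than the gap from the HOMO of partner B to the LUMO of partner A at B3LYP-D3(BJ)/def2-SVP, 5.4 eV.

Energies can now come in, and their terms need stating. What follows is electronic energy at ωB97M-V/def2-TZVP on geometries from B3LYP-D3(BJ)/def2-SVP in the gas phase wherever nothing else is named, with each barrier counted from the complex of the two partners. What does it take to bend each partner into its saddle-point shape? The electronic distortion energy of partner B at B3LYP-D3(BJ)/def2-SVP in the gas phase, 4.1 kcal/mol, is smaller than that of partner A, 16.3 kcal/mol. Opposite that bending stands an electronic interaction energy of -21.0 kcal/mol between the two distorted partners at the transition state at B3LYP-D3(BJ)/def2-SVP in the gas phase.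

Now the height itself, and the worry that it belongs to one method alone. The barrier in electronic energy above the complex of the two partners in the gas phase, always with the saddle point and the minima on both sides as optimised at B3LYP-D3(BJ)/def2-SVP, comes to 7.8 kcal/mol at B3LYP-D3(BJ)/def2-SVP, 8.5 kcal/mol at B3LYP-D3(BJ)/def2-TZVP, 9.7 kcal/mol at M06-2X/6-311+G(d,p), 6.9 kcal/mol at PBE0-D3(BJ)/def2-TZVP and 8.4 kcal/mol at ωB97M-V/def2-TZVP. Last, where does the step end? The step closes with a reaction energy of -44.0 kcal/mol in electronic energy between the minima at the two ends of the path at ωB97M-V/def2-TZVP//B3LYP-D3(BJ)/def2-SVP in the gas phase.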